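In `O=[C:1]=[CH:3]Br` the carbon C1 carries the oxygen and is double-bonded to C3, and C3 bears the bromine and one hydrogen. In `CCC[CH:8]=[O:5]` the carbon C8 carries the propyl chain and one hydrogen and is double-bonded to O5. Two bonds form, C3-C8 and C1-O5. C3-C1 drops to a single bond, and C8-O5 drops to a single bond. The drawn product `CCC[C@@H:8]1[O:5][C:1](=O)[C@@H:3]1Br` contains a four-membered ring of three carbons and one oxygen. C3 keeps the bromine, C8 keeps the propyl chain, and these two carbons are neighbours in the ring. How high is the saddle point on the way to this ring? And when a barrier is quoted for it, which kind of energy does the figure name, and from which starting point is it counted?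

Unless something else is named, an energy here is an electronic energy at ωB97M-V/def2-TZVP on geometries from B3LYP-D3(BJ)/def2-SVP in the gas phase, and a barrier is counted from the separated molecules. The calculation finds a barrier of 24.6 kcal/mol in electronic energy above the separated molecules at ωB97M-V/def2-TZVP//B3LYP-D3(BJ)/def2-SVP in the gas phase for this step. Zero-point energy is the vibrational energy that a molecule retains even in its lowest vibrational state. With this term included, the step shows a barrier of 26.1 kcal/mol in electronic energy with zero-point energy above the separated molecules at ωB97M-V/def2-TZVP//B3LYP-D3(BJ)/def2-SVP in the gas phase. The next kind of energy brings a barrier of 25.4 kcal/mol in enthalpy above the separated molecules at ωB97M-V/def2-TZVP//B3LYP-D3(BJ)/def2-SVP in the gas phase. Free energy then enters with a barrier of 38.5 kcal/mol in free energy (harmonic, 1 atm) above the separated molecules at ωB97M-V/def2-TZVP//B3LYP-D3(BJ)/def2-SVP in the gas phase. Another treatment of the low modes yields a barrier of 39.4 kcal/mol in free energy (low modes after Grimme, 1 atm) above the separated molecules at ωB97M-V/def2-TZVP//B3LYP-D3(BJ)/def2-SVP in the gas phase. The standard state is the remaining choice, and its change gives a barrier of 36.6 kcal/mol in free energy (harmonic, 1 M) above the separated molecules at ωB97M-V/def2-TZVP//B3LYP-D3(BJ)/def2-SVP in the gas phase. Applied to the low-mode treatment, the same change of standard state yields a barrier of 37.5 kcal/mol in free energy (low modes after Grimme, 1 M) above the separated molecules at ωB97M-V/def2-TZVP//B3LYP-D3(BJ)/def2-SVP in the gas phase.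

The count can also begin elsewhere. From a second zero the step shows a barrier of 27.0 kcal/mol in electronic energy above the complex of the two partners at ωB97M-V/def2-TZVP//B3LYP-D3(BJ)/def2-SVP in the gas phase. The matching free energy, with the same treatment of low modes and the same standard state, is a barrier of 30.1 kcal/mol in free energy (low modes after Grimme, 1 M) above the complex of the two partners at ωB97M-V/def2-TZVP//B3LYP-D3(BJ)/def2-SVP in the gas phase. How far apart do the two zeros lie? Counted from the complex of the two partners the barrier in electronic energy at B3LYP-D3(BJ)/def2-SVP in the gas phase is 3.6 kcal/mol higher than counted from the separated molecules. Keep basis-set superposition in mind: with a double-zeta basis, partners that sit close use each other's basis functions, so the complex and the saddle point both come out a few kcal/mol too low relative to the separated molecules.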